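The nitrile oxide `C=C[C:3]#[N+:8][O-:6]` carries a vinyl group on C3, the carbon drawn triply bonded to N8. N8 bears the formal positive charge, and its neighbour O6 bears the formal negative charge. The imine `FC(F)(F)[N:1]=[CH2:4]` carries a trifluoromethyl group on its nitrogen, N1, and the other end of its double bond, C4, is a methylene carbon. The step as drawn is `C=C[C:3]#[N+:8][O-:6].FC(F)(F)[N:1]=[CH2:4]>>C=C[C:3]1=[N:8][O:6][CH2:4][N:1]1C(F)(F)F`. The step drawn here, read from left to right, is a 1,3-dipolar cycloaddition of a nitrile oxide to an imine.

The product `C=C[C:3]1=[N:8][O:6][CH2:4][N:1]1C(F)(F)F` holds a five-membered ring and carries no formal charges. Around that ring run C3, N8, O6, C4 and N1, with the vinyl group still on C3 and the trifluoromethyl group still on N1. Two bonds form: C3-N1 joins the carbon of the nitrile oxide to the nitrogen of the imine, and O6-C4 joins the oxygen of the nitrile oxide to the methylene carbon. N1-C4 drops to a single bond. C3-N8 is drawn triple on the left and double on the right. The carbon-carbon double bond of the vinyl group is drawn alike on both sides.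

Throughout, energies are given in electronic energy at B3LYP-D3(BJ)/def2-SVP in the gas phase and a barrier is counted from the complex of the two partners, unless something else is named. In addition, the bond orders are of Wiberg's kind, in the IAO basis and the charges are IAO charges. The atoms to look at along the path are C3 with N1 and O6 with C4, the ends of the two new bonds. 1% into the stretch of the path in which the bonds change, the electronic energy at B3LYP-D3(BJ)/def2-SVP in the gas phase stands at 6.1 kcal/mol above the complex of the two partners; C3-N1 is 2.58 Å long (bond order 0.04), O6-C4 is 2.46 Å long (0.09).

Where does the transition state lie on this path? The transition state lies at 40% of the stretch of the path in which the bonds change. How high does it stand? The calculation gives a barrier of 13.5 kcal/mol in electronic energy above the complex of the two partners at B3LYP-D3(BJ)/def2-SVP in the gas phase. Beside it stands a barrier of 14.8 kcal/mol in electronic energy above the complex of the two partners at ωB97M-V/def2-TZVP//B3LYP-D3(BJ)/def2-SVP in the gas phase. How far have C3-N1 and O6-C4 come at the transition state? Early or late is judged here by the bond orders: on average the two forming bonds have come 29% of their way at the transition state (early under 40%, late over 60%), which makes it early; the place on the way, in per cent of the stretch, is a second measure. Along the path the bonds change in one stage.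

Past the transition state, C3-N1 and O6-C4 are again the distances to read. 75% into the stretch of the path in which the bonds change, the electronic energy at B3LYP-D3(BJ)/def2-SVP in the gas phase stands at 4.2 kcal/mol below the complex of the two partners; C3-N1 is 1.72 Å long (bond order 0.77), O6-C4 is 1.78 Å long (0.69). At 75% of that stretch the path is not yet at its end: the energy there lies 26.0 kcal/mol above the minimum at the product end of the path. For the whole step the calculation finds a -30.2 kcal/mol reaction energy in electronic energy between the minima at the two ends of the path at B3LYP-D3(BJ)/def2-SVP in the gas phase.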